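Chlorine is the one substituent in the reaction `Cl[C:7]1=[CH:6][CH2:1][CH2:12][CH:11]=[CH:9]1.[CH2:3]=[CH2:5]>>Cl[c:7]1[cH:6][cH:1][cH:12][cH:11][cH:9]1.[CH3:3][CH3:5]`: it stands on C7 of the six-membered ring of the first reactant, with C6 lying between C7 and the reacting carbon C1, and with C9 and C11 lying between C7 and the reacting carbon C12. As drawn, from left to right, this step is a transfer of two hydrogens from a dihydroarene to an alkene, drawn as one step.

The ring of `Cl[C:7]1=[CH:6][CH2:1][CH2:12][CH:11]=[CH:9]1` holds two methylene carbons, C1 and C12, bonded to each other. C1 bears H1 and one further hydrogen; C12 bears H12 and one further hydrogen. Next to C1 stands C6, joined by a double bond to the chlorine-bearing C7. Next to C12 stands C11, joined by a double bond to C9. A single bond links C7 and C9 and closes the ring, and the two ring double bonds are therefore conjugated. The other reactant, `[CH2:3]=[CH2:5]`, is ethene: two methylene carbons, C3 and C5, joined by a double bond and carrying no substituent. Two bonds break, H1-C1 and C12-H12, and two bonds form, H1-C3 and H12-C5. C3-C5 drops to a single bond. Within the ring, C1-C12 gains double-bond character, as do C1-C6, C12-C11 and C9-C7, while C11-C9 and C7-C6 give up the double bonds drawn in the reactant. The products are `Cl[c:7]1[cH:6][cH:1][cH:12][cH:11][cH:9]1`, chlorobenzene, with a new benzene ring in which C1 and C12 each bear one hydrogen, and `[CH3:3][CH3:5]`, ethane, in which C3 and C5 are methyl carbons.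

Counted from the separated molecules: electronic energies, gas phase, geometries from B3LYP-D3(BJ)/def2-SVP throughout. Between B3LYP-D3(BJ)/def2-SVP and ωB97M-V/def2-TZVP this step's barrier moves by +11.2 kcal/mol: from 23.0 kcal/mol to 34.2 kcal/mol. That move has a median of +11.4 kcal/mol in its class (33 steps computed alike) and runs from +10.8 kcal/mol to +11.9 kcal/mol in eight of ten: this step lies inside that span. For a next step of this class computed alike: add the class's median to the barrier at B3LYP-D3(BJ)/def2-SVP and allow for 0.6 kcal/mol: in eight of ten or more of these steps the sum lay that near the barrier at ωB97M-V/def2-TZVP. For this step the sum is 34.4 kcal/mol and the barrier at ωB97M-V/def2-TZVP 34.2 kcal/mol: 0.2 kcal/mol apart, within the allowance; with nothing added the two barriers lie 11.2 kcal/mol apart; this step is one of the 33 steps counted.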